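The ring in which the bonds change has five atoms, three nitrogens in a row and two carbons, and it stands closed on the product side of the reaction as drawn: `CC(=O)[CH:4]=[N+:1]=[N-:3].C/[N:7]=[CH:6]/CCC#N>>CC(=O)[C@@H:4]1[N:1]=[N:3][N:7](C)[C@@H:6]1CCC#N`. As drawn, from left to right, this step is a 1,3-dipolar cycloaddition of a diazo compound to an imine. On the left are two separate molecules. In the diazo compound, a chain runs from C4 through N1 to N3, with a double bond C4-N1 and a double bond N1-N3, a formal plus charge on N1 and a formal minus charge on N3. An acetyl group stands on C4. In the imine, the double bond lies between C6 and N7. A methyl group stands on N7, and a two-carbon chain ending in a cyano group stands on C6; the drawing puts these two groups on opposite sides of that double bond. On the right is one molecule. Two bonds form: C4-C6 joins the diazo carbon to the imine carbon, and N3-N7 joins the end nitrogen of the diazo compound to the imine nitrogen. C4-N1 drops to a single bond, and C6-N7 drops to a single bond. The formal charges on N1 and N3 are gone from the product as drawn. C4 and C6 are both drawn as stereocentres, each with a defined configuration. The class is one in which two molecules become one; everything here is at B3LYP-D3(BJ)/def2-SVP in the gas phase, the geometries and harmonic frequencies too; the two reaction energies told here are taken between the separate, relaxed molecules of the two sides, as the product side's energy less the reactant side's. In electronic energy the reaction energy is -18.0 kcal/mol, with zero-point energy -13.1 kcal/mol: this step's correction comes to +4.9 kcal/mol. The correction is a change in zero-point energy, the energy that every vibration keeps even at absolute zero: two molecules end as one, so free motion has turned into further vibrations, and the product side holds more zero-point energy. For the 22,029 computed steps of whatever class in which two molecules become one, the largest with 28 non-hydrogen atoms, +4.5 kcal/mol is the median correction, and from +3.4 kcal/mol to +5.6 kcal/mol lie four in five; for a step whose class is not counted, that gives: electronic reaction energy plus 4.5 kcal/mol, margin 1.1 kcal/mol. That count is mostly of cycloadditions, though, and a whole class of any kind can lie outside its margin. In this one class 68 steps are counted: median correction +4.9 kcal/mol, four fifths of them between +4.3 kcal/mol and +5.5 kcal/mol; this step lies inside that range. The reaction energy with zero-point energy of a further step of this class is estimated by its electronic reaction energy plus 4.9 kcal/mol, the margin being 0.6 kcal/mol, as far as that range reaches from the median; what the margin covers is the correction's spread, not the error of a reaction energy. Here the rule by the count of molecules yields -13.5 kcal/mol and the calculation -13.1 kcal/mol: a gap of 0.4 kcal/mol, inside that rule's margin of 1.1 kcal/mol. With the class's median, -18.0 kcal/mol plus 4.9 kcal/mol, the estimate for this step, -13.1 kcal/mol, meets the computed value to the tenth; on this step the class's rule is the closer of the two.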